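I start with the ring of reacting atoms in `CC(=O)[N-:7]/[N+:2](C)=[N:8]/C.CCO[C:1]#[CH:3]>>CCO[C:1]1=[CH:3][N:7](C(C)=O)[N:2](C)[N:8]1C`: at the saddle point it holds five atoms, N7, N2, N8, C1 and C3. The step drawn here, read from left to right, is a 1,3-dipolar cycloaddition of an azimine to an alkyne.

I read the left side atom by atom. N2 carries a methyl group and a formal plus charge. N7 carries the acetyl group and a formal minus charge. N8 carries the other methyl group. In the alkyne, C1 bears the ethoxy group and C3 bears a hydrogen. Two bonds form: N8-C1 and N7-C3. N8-N2 drops to a single bond. C1-C3 is drawn triple on the left and double on the right. So the carbon with the ethoxy group ends up on the methyl-bearing end nitrogen, and the carbon with the hydrogen ends up on the acetyl-bearing one.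

That settles the drawing. Now the open questions. How high is the barrier? How far does that number differ from level to level? And what does each level give for the reaction energy?

I fix the geometries at B3LYP-D3(BJ)/def2-SVP. The saddle point and the minima on both sides are optimised there, and every other level is a single point on those geometries. The level is B3LYP-D3(BJ)/def2-SVP in the gas phase, the energies are given in electronic energy and a barrier is counted from the separated molecules, unless something else is named.

I begin at the geometry's own level, which has a 6.8 kcal/mol barrier at B3LYP-D3(BJ)/def2-SVP in the gas phase, in electronic energy, above the separated molecules. Another basis set brings a 6.8 kcal/mol barrier at B3LYP-D3(BJ)/6-31G(d)//B3LYP-D3(BJ)/def2-SVP in the gas phase, in electronic energy, above the separated molecules. Now I take the next pair of levels. The calculation gives a 14.2 kcal/mol barrier at B3LYP/def2-SVP//B3LYP-D3(BJ)/def2-SVP in the gas phase, in electronic energy, above the separated molecules. Its partner has a 14.2 kcal/mol barrier at B3LYP/6-31G(d)//B3LYP-D3(BJ)/def2-SVP in the gas phase, in electronic energy, above the separated molecules. I go on to the next level and find a 6.0 kcal/mol barrier at PBE0-D3(BJ)/def2-SVP//B3LYP-D3(BJ)/def2-SVP in the gas phase, in electronic energy, above the separated molecules. The last level has a 15.4 kcal/mol barrier at ωB97X-D/def2-TZVP//B3LYP-D3(BJ)/def2-SVP in the gas phase, in electronic energy, above the separated molecules.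

Now the two ends of the path, in the same order of levels. I begin again at home, with a reaction energy of -74.6 kcal/mol at B3LYP-D3(BJ)/def2-SVP in the gas phase, in electronic energy, between the separate, relaxed molecules of the two sides. The other basis set brings a reaction energy of -73.4 kcal/mol at B3LYP-D3(BJ)/6-31G(d)//B3LYP-D3(BJ)/def2-SVP in the gas phase, in electronic energy, between the separate, relaxed molecules of the two sides. The next pair opens with a reaction energy of -67.5 kcal/mol at B3LYP/def2-SVP//B3LYP-D3(BJ)/def2-SVP in the gas phase, in electronic energy, between the separate, relaxed molecules of the two sides. Its partner has a reaction energy of -66.4 kcal/mol at B3LYP/6-31G(d)//B3LYP-D3(BJ)/def2-SVP in the gas phase, in electronic energy, between the separate, relaxed molecules of the two sides. Then I read a reaction energy of -83.1 kcal/mol at PBE0-D3(BJ)/def2-SVP//B3LYP-D3(BJ)/def2-SVP in the gas phase, in electronic energy, between the separate, relaxed molecules of the two sides. The last level has a reaction energy of -72.4 kcal/mol at ωB97X-D/def2-TZVP//B3LYP-D3(BJ)/def2-SVP in the gas phase, in electronic energy, between the separate, relaxed molecules of the two sides.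

I still owe the second question. I set each level against the geometry's own, one at a time, and keep the order.

I take the other basis set again: in electronic energy in the gas phase, the change from B3LYP-D3(BJ)/def2-SVP to B3LYP-D3(BJ)/6-31G(d)//B3LYP-D3(BJ)/def2-SVP moves the barrier, counted from the separated molecules, by 0.0 kcal/mol: the two values count as about the same. On to the next pair: in electronic energy in the gas phase, the change from B3LYP-D3(BJ)/def2-SVP to B3LYP/def2-SVP//B3LYP-D3(BJ)/def2-SVP raises the barrier, counted from the separated molecules, by 7.4 kcal/mol. For its partner, in electronic energy in the gas phase, the change from B3LYP-D3(BJ)/def2-SVP to B3LYP/6-31G(d)//B3LYP-D3(BJ)/def2-SVP raises the barrier, counted from the separated molecules, by 7.4 kcal/mol. Then the next level: in electronic energy in the gas phase, the change from B3LYP-D3(BJ)/def2-SVP to PBE0-D3(BJ)/def2-SVP//B3LYP-D3(BJ)/def2-SVP moves the barrier, counted from the separated molecules, by 0.8 kcal/mol: the two values count as about the same. I finish with the last one: in electronic energy in the gas phase, the change from B3LYP-D3(BJ)/def2-SVP to ωB97X-D/def2-TZVP//B3LYP-D3(BJ)/def2-SVP raises the barrier, counted from the separated molecules, by 8.6 kcal/mol.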